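Two molecules stand on the left of `O=[C:9]=[CH:4]Br.CCO[CH:1]=[CH2:6]>>CCO[C@H:1]1[C:9](=O)[C@@H:4](Br)[CH2:6]1`: a ketene that carries a bromine on its outer carbon, and ethyl vinyl ether. On the right stands a four-membered ring, a cyclobutanone with the ethoxy group and the bromine on the two carbons that flank the carbonyl group. Two bonds form, C4-C6 and C9-C1.

For the starting point of the ketene and the vinyl ether, where the path begins, the two partners lie side by side in one complex.

Reactant end of the path, transition state, product end: in that order, the Wiberg orders (IAO basis, at B3LYP-D3(BJ)/def2-SVP) of the bonds that change: C4-C6 0.00, 0.32, 0.99; C9-C1 0.01, 0.58, 0.91; C4-C9 1.70, 1.34, 0.93; C1-C6 1.82, 1.20, 0.94.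

C9-C1 joins the carbonyl carbon of the ketene to the vinyl carbon that bears the ethoxy oxygen, and C4-C6 joins the bromine-bearing carbon to the methylene end of the vinyl group. In the calculation, at the transition state C9-C1, which forms, has gone through 63% of its change in bond order, the most among the bonds that form or break, and C4-C6, which forms, through 32%, the least.

Over the bonds that form or break (C4-C6 and C9-C1), and not over those that only change their order, the synchronicity at the transition state comes to 0.68; at 1 all of them would have gone through the same share of their change in bond order.

Atom by atom, the IAO charge, at B3LYP-D3(BJ)/def2-SVP, in e at the reactant end of the path, the transition state, the product end: C4 -0.43, -0.32, -0.21; C9 0.43, 0.32, 0.36; C1 0.08, 0.06, 0.04; C6 -0.41, -0.23, -0.27.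

C9 is the central carbon of the ketene, doubly bonded to oxygen on one side and to the bromine-bearing carbon on the other. The computed charges show that among the labelled atoms C9 has become more negative by 0.11 e on the way to the transition state, more than any other.

C6 is the methylene carbon of the vinyl ether, one atom removed from the ethoxy oxygen. By the same charges, among the labelled atoms C6 has become more positive by 0.18 e on the way to the transition state, more than any other.

Reactant end of the path, transition state, product end: in that order, the sum of the Wiberg orders of the changing bonds that end at one atom: C9 (C9-C1 and C4-C9): 1.71, 1.92, 1.84, the transition state's neither the lowest nor the highest of the three by as much as 0.10; C6 (C4-C6 and C1-C6): 1.82, 1.52, 1.93, the transition state's the lowest of the three.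

For the closure of the ring at C9-C1 and C4-C6 the calculation gives a barrier of 27.7 kcal/mol in electronic energy above the separated molecules at ωB97M-V/def2-TZVP//B3LYP-D3(BJ)/def2-SVP in the gas phase.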